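What the forecaster could see was the pair of drawn structures, the list of bonds that change, and the level and medium at which the answer was wanted; what it could not see was any energy, length or bond order. The reactant is `C/[CH:1]=[CH:5]/[CH2:9][O:4]/[CH:7]=[CH:3]/c1ccccn1`, an allyl vinyl ether in which O4 links the methylene carbon C9 to the vinyl carbon C7. C3, the other vinyl carbon, carries a pyridyl ring, and C1, the remote end of the allyl unit, carries a methyl group. In the product `C[C@@H:1]([CH:5]=[CH2:9])[C@@H:3](c1ccccn1)[CH:7]=[O:4]` C3-C1 is a new bond and O4-C9 is lost. C7-O4 rises to a double bond, giving the aldehyde, and C9-C5 rises to a double bond as the terminal alkene. C3-C7 drops to a single bond, and C5-C1 drops to a single bond. The six labelled atoms make up a ring of six atoms at the transition state, and its shape is a chair.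

From these structures the forecaster reasoned that the step would be a sigmatropic shift through a cyclic array. It expected the methyl and pyridyl groups to take pseudo-equatorial places in the chair. The forecaster argued that the pyridyl group on C3 should stabilise developing radical or charge character at that carbon. On that argument the barrier was expected to lie somewhat below that of an unsubstituted allyl vinyl ether. The methyl group on C1 was expected to matter only slightly for the barrier, and the pyridine nitrogen was thought to do about what a phenyl ring would. For the geometry, the forecaster pictured a carbon-oxygen bond stretched past its single-bond length, and it pictured a new carbon-carbon bond that would still be long. As to position along the path, the forecaster judged that forming a carbonyl should release only a moderate amount of energy, so that the saddle point should lie near the middle.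

The geometry comes first in the calculation. The optimised saddle point has C3-C1 measuring 2.43 Å at the transition state, against C3-C1 measuring 1.55 Å at the product end of the path. The blind forecast of 2.30 Å for C3-C1 at the transition state was 0.13 Å too short, which counts as a hit. The bond that is given up starts with O4-C9 measuring 1.43 Å at the reactant end of the path, and the saddle point shows O4-C9 measuring 2.01 Å at the transition state. On this second distance, the forecast of 2.00 Å for O4-C9 was 0.01 Å too short, which counts as a hit.

How far each bond has come is a question for the bond orders; charges are IAO charges and bond orders are Wiberg bond orders in the IAO basis, at B3LYP-D3(BJ)/def2-SVP. The saddle point shows a bond order of 0.26 for C3-C1 at the transition state and a bond order of 0.35 for O4-C9. Expressed as progress, C3-C1 has covered 27% of the way to its product bond order, while O4-C9 has covered 62% of the way to its product bond order. Among the four bonds that only change their order, the computed values are a bond order of 1.46 for C7-O4, a bond order of 1.44 for C9-C5 and a bond order of 1.40 for C3-C7, and beside them stands a bond order of 1.49 for C5-C1. The analysis also yields a synchronicity of 0.61 at the transition state, and the path has a single stage. For the pair as a whole, the two forming and breaking bonds have made 45% of their change in bond order on average at the transition state. Concerning where the saddle point lies, the blind forecast that the transition state would be central holds: the saddle point is central.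

The energies remain. Their convention is stated once: what follows is electronic energy at ωB97M-V/def2-TZVP on geometries from B3LYP-D3(BJ)/def2-SVP in the gas phase wherever nothing else is named, with each barrier counted from the reactant at its lowest located minimum. The rearrangement has a reaction energy in electronic energy between the separate, relaxed molecules of the two sides at ωB97M-V/def2-TZVP//B3LYP-D3(BJ)/def2-SVP in the gas phase that comes to -12.8 kcal/mol. The climb to the chair saddle point is a barrier in electronic energy above the reactant at its lowest located minimum at ωB97M-V/def2-TZVP//B3LYP-D3(BJ)/def2-SVP in the gas phase that comes to 31.2 kcal/mol. The blind forecast of 25.5 kcal/mol for the barrier in electronic energy above the reactant at its lowest located minimum at ωB97M-V/def2-TZVP//B3LYP-D3(BJ)/def2-SVP in the gas phase was 5.7 kcal/mol too low.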